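`C/[C:3](C1OCCO1)=[S+:8]\[O-:9].FC(F)(F)[C:5]#[CH:6]>>C[C@@:3]1(C2OCCO2)[S:8][O:9][CH:6]=[C:5]1C(F)(F)F`

`COC(OC)/[C:3](C)=[S+:8]/[O-:9].FC(F)(F)[C:5]#[CH:6]>>COC(OC)[C@:3]1(C)[S:8][O:9][CH:6]=[C:5]1C(F)(F)F`

Taken from left to right as drawn, the one reaction is a 1,3-dipolar cycloaddition of a sulfine (a thiocarbonyl oxide) to an alkyne and so is the other.

The single change between the two structures is one group: the 1,3-dioxolan-2-yl member carries a 1,3-dioxolan-2-yl ring, in which a two-carbon bridge links the two oxygens, and the dimethoxymethyl member carries a dimethoxymethyl group, in which each of the two oxygens bears its own methyl group. On the left-hand side of each reaction stand two molecules. One is the sulfine: C3 bears a methyl group and the changed group and is doubly bonded to S8, which carries a positive formal charge and is bonded to O9, which carries a negative one. The other is an alkyne with the triple bond C5-C6, a trifluoromethyl group on C5 and a hydrogen on C6. On the right-hand side stands one molecule, with a five-membered ring of C3, S8, O9, C6 and C5. This side has two bonds that the left-hand side has not, C3-C5 and O9-C6. C3-S8 drops to a single bond, and C5-C6 drops to a double bond; the formal charges on S8 and O9 are gone. The changed group is bonded directly to C3 on both sides: on the left-hand side to the sulfine carbon, on the right-hand side to a ring carbon that carries the new bond to C5.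

What is compared throughout is the electronic reaction energy at B3LYP-D3(BJ)/def2-SVP; the structures of reactants and products were optimised once, in the gas phase, and both media use them; lower means more negative or less positive, and a lower member is named only where the two differ by more than 1.0 kcal/mol; both reaction energies are defined alike: the difference between the separate, relaxed molecules of the two sides, with the left-hand side subtracted. For the reaction energy in the gas phase the calculation returns -73.1 kcal/mol for the 1,3-dioxolan-2-yl member and -70.9 kcal/mol for the dimethoxymethyl member; the 1,3-dioxolan-2-yl member's reaction energy is the lower of the two, by 2.2 kcal/mol. Taken in a conductor-like polarizable continuum model of toluene, the reaction energy is -70.6 kcal/mol in the 1,3-dioxolan-2-yl member's case and -68.6 kcal/mol in the dimethoxymethyl member's, so that the 1,3-dioxolan-2-yl member lies 2.0 kcal/mol lower. On paper, the dimethoxymethyl member's reaction forwards and the 1,3-dioxolan-2-yl member's backwards add up to an exchange, whose energy is the dimethoxymethyl member's reaction energy less the 1,3-dioxolan-2-yl member's. The shifts from the gas phase to the conductor-like model of toluene are +2.5 kcal/mol (the 1,3-dioxolan-2-yl member) and +2.3 kcal/mol (the dimethoxymethyl member); the difference between the two changes by 0.2 kcal/mol, from +2.2 kcal/mol to +2.0 kcal/mol. The count for this class covers 566 pairs built from 461 reactions: this change of medium shifts a reaction energy by 2.5 kcal/mol and the difference within a pair by 0.3 kcal/mol, median sizes; in eight pairs out of ten the difference changes by at most 0.5 kcal/mol; 435 pairs can be ranked in the gas phase, and in the conductor-like model of toluene the ranking is unchanged in 422, reversed in none and lost, as too close, in 13; this pair is part of that count. For a pair of the class that was not counted, carry the difference in the gas phase over unchanged; eight times out of ten the difference in the conductor-like model of toluene lies within 0.5 kcal/mol of that; of the 435 ranked pairs the ranking survives in 422; one reaction energy alone shifts by 2.5 kcal/mol in the median, at least double the 0.3 kcal/mol of a difference; agreement between the two settings is counted; the accuracy of the continuum model is a separate matter. Carried over unchanged, this pair's difference would be off by 0.2 kcal/mol, within the 0.5 kcal/mol allowed; the ranking is the same both times: the 1,3-dioxolan-2-yl member lies lower in the gas phase and in the conductor-like model of toluene.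

How often such an estimate holds was counted on some computed cases of the class; for further cases it may hold less often.

The def2-SVP basis is too small for the bonds of oxidised sulfur. With the geometries unchanged, a better level, ωB97M-V/def2-TZVP, gives gas-phase reaction energies of -60.2 kcal/mol for the 1,3-dioxolan-2-yl member and -58.1 kcal/mol for the dimethoxymethyl member.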